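In `FC(F)(F)[C+]([CH:8]=[CH2:1])[C:5](F)=[CH2:6]>>FC(F)(F)C1=[C:5](F)[CH2:6][CH2:1][CH+:8]1` a fluorine sits on C5, and a trifluoromethyl group sits on the unlabelled carbon that stands between C5 and C8. The step drawn here, read from left to right, is a 4 pi electrocyclic ring closure of a pentadienyl cation. The starting cation `[CH2:1]=[CH:8][C+]([C:5](=[CH2:6])F)C(F)(F)F` is a chain of five carbons: C1, C8, the unlabelled central carbon, C5 and C6. The formal positive charge stands on the central carbon, which has the trifluoromethyl group as its third substituent. On one side of that carbon lies a plain vinyl group: C8 bears one hydrogen, C1 is a methylene end, and a double bond joins them. On the other side lies a vinyl group with fluorine on its inner carbon: C5 bears the fluorine and no hydrogen, C6 is a methylene end, and again a double bond joins them. The two chain ends, C1 and C6, are the atoms that meet, and each carries only hydrogens. C1-C6 forms, and it is the one new bond between carbons that were unconnected. C1-C8 drops to a single bond, and C5-C6 drops to a single bond. The product `F[C:5]1=C(C(F)(F)F)[CH+:8][CH2:1][CH2:6]1` has a new five-membered carbon ring, in which C1 and C6 are neighbouring methylene groups. C5 has its fluorine and a double bond to the carbon with the trifluoromethyl group, and C8, with its one hydrogen, bears the formal positive charge. The geometries come from B3LYP-D3(BJ)/def2-SVP; the barriers, electronic energies in the gas phase, count from the reactant at its lowest located minimum. At B3LYP-D3(BJ)/def2-SVP this step's barrier is 7.8 kcal/mol, at B3LYP-D3(BJ)/def2-TZVP 6.6 kcal/mol: a move by -1.2 kcal/mol. Among the 188 steps of its class computed alike the median move is 0.0 kcal/mol; between -0.8 kcal/mol and +0.4 kcal/mol lie eight of ten: this step lies under the lower end of that span. Between B3LYP-D3(BJ)/def2-SVP and B3LYP-D3(BJ)/def2-TZVP the class's median move is small, 0.0 kcal/mol: on a next step of this class computed alike it is the allowance that counts: 0.8 kcal/mol around the barrier at B3LYP-D3(BJ)/def2-SVP with the median added, as in eight of ten or more of these steps. This step's own sum, 7.8 kcal/mol, misses its barrier at B3LYP-D3(BJ)/def2-TZVP by 1.2 kcal/mol: more than the allowance; with nothing added the two barriers lie 1.2 kcal/mol apart; this step is one of the 188 steps counted.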